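`CC(C)[B:2](C)[CH2:5][C:3]#[N:9]`

Both reactions keep the same core: a boron atom, B2, holding a methyl group and a cyanomethyl arm, with that arm attached through its carbon end. In both, the arm then swings over and ends up attached through its nitrogen end: `CC(C)[B:2](C)[CH2:5][C:3]#[N:9]>>CC(C)[B:2](C)[N:9]=[C:3]=[CH2:5]`. Reading the drawing, B2-N9 forms and B2-C5 breaks in the same step, C5-C3 rises to a double bond, and C3-N9 drops from a triple to a double bond.

What differs is the remaining group on boron. In one member it is isopropyl, as drawn above; in the other it is 3-furyl, as in `C[B:2]([CH2:5][C:3]#[N:9])c1ccoc1`. The isopropyl group is attached through a saturated carbon, the 3-furyl group through a carbon of a five-membered ring with one oxygen. This group sits directly on B2, the atom that takes up one bond and gives up another in the step.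

A chemist swapping that group has a few plain questions. How high is the barrier in each case? What do the two bonds at boron look like at each transition state? Where does the step end?

Start with the energy. Energies are given in electronic energy at ωB97M-V/def2-TZVP//B3LYP-D3(BJ)/def2-SVP in the gas phase and a barrier is counted from the reactant at its lowest located minimum, unless something else is named. In the calculation, from the isopropyl member to the 3-furyl member the barrier in electronic energy above the reactant at its lowest located minimum at ωB97M-V/def2-TZVP//B3LYP-D3(BJ)/def2-SVP in the gas phase goes up by 3.4 kcal/mol, from 27.4 kcal/mol to 30.8 kcal/mol. Set beside that, the barrier in electronic energy above the reactant at its lowest located minimum at B3LYP-D3(BJ)/def2-SVP in the gas phase for the isopropyl member, 27.2 kcal/mol, is lower than that for the 3-furyl member, 31.6 kcal/mol.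

Now the transition states themselves, where the charges are IAO charges and the bond orders are of Wiberg's kind, in the IAO basis, at B3LYP-D3(BJ)/def2-SVP. Take the new bond to nitrogen, B2-N9, where the calculation has B2-N9 at 1.69 Å at the transition state of the isopropyl member and B2-N9 at 1.72 Å at the transition state of the 3-furyl member. Then comes the bond that the arm is leaving, and for this one B2-C5 at the transition state of the isopropyl member, 2.12 Å, is longer than that bond at the transition state of the 3-furyl member, 2.05 Å. The boron atom carries the varied group, and the optimised structures place 0.34 e on B2 at the transition state of the isopropyl member and 0.32 e on B2 at the transition state of the 3-furyl member. At the two ends of the arm, the two members are about the same in the charge on C5 and the charge on N9, all at the transition state. As for the position along the path, the transition state is central in both members.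

Where does the step end, with the arm on nitrogen? As computed, the reaction energy in electronic energy between the reactant and the product, each at its lowest located minimum at ωB97M-V/def2-TZVP//B3LYP-D3(BJ)/def2-SVP in the gas phase for the 3-furyl member, 2.7 kcal/mol, is higher than that for the isopropyl member, 1.1 kcal/mol.

And the bond lengths at the transition state, do they go along with the barrier here?

In this pair the lower barrier in electronic energy above the reactant at its lowest located minimum at ωB97M-V/def2-TZVP//B3LYP-D3(BJ)/def2-SVP in the gas phase goes with the longer B2-C5 distance at the transition state.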